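In the triazine `FC(F)[c:4]1nc[cH:3][n:9][n:5]1`, C4 carries a difluoromethyl group and is bonded to N5 and to an unlabelled ring nitrogen, while C3 carries one hydrogen and is bonded to N9. C3 and C4 stand opposite each other in the ring: N5 and N9 link them along one side, and the unlabelled nitrogen and a carbon with one hydrogen link them along the other. In the alkyne `COc1ccc([C:7]#[CH:1])cc1`, C7 carries a para-methoxyphenyl group and C1 is the terminal carbon with its hydrogen. The reaction as drawn is `FC(F)[c:4]1nc[cH:3][n:9][n:5]1.COc1ccc([C:7]#[CH:1])cc1>>COc1ccc(-[c:7]2[c:4](C(F)F)nc[cH:3][cH:1]2)cc1.[N:9]#[N:5]`. The step drawn here, read from left to right, is a Diels-Alder reaction of a triazine or pyridazine with an alkyne in which dinitrogen leaves in the same kinetic step. From the saddle point the path followed at this level leads down to the aromatic ring and dinitrogen and passes the bicyclic adduct's geometry without stopping at a minimum.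

Two bonds form between the molecules. C4-C7 forms, which ties the aryl-bearing alkyne carbon to the ring carbon with the difluoromethyl group, and C3-C1 forms, which ties the terminal alkyne carbon to the ring carbon with the hydrogen. Two bonds of the triazine break: C4-N5 breaks and N9-C3 breaks, which cuts N5 and N9 out of the ring as one unit. That unit, with N5-N9 now a triple bond, is dinitrogen, `N#N`. C7-C1, a triple bond in the alkyne, becomes a bond of the new ring. This ring, in `COc1ccc(-[c:7]2[c:4](C(F)F)nc[cH:3][cH:1]2)cc1`, is a pyridine. In it C4, bearing the difluoromethyl group, lies between the ring nitrogen and C7, which bears the para-methoxyphenyl group, and C3 and C1 each bear one hydrogen.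

The geometries come from B3LYP-D3(BJ)/def2-SVP; the barriers, electronic energies in the gas phase, count from the separated molecules. This step's barrier reads 24.1 kcal/mol at M06-2X/def2-TZVP and 24.0 kcal/mol at ωB97M-V/def2-TZVP, a move by -0.1 kcal/mol. The median move among 296 steps of its class computed alike is -0.5 kcal/mol; between -1.0 kcal/mol and -0.1 kcal/mol fall eight of ten moves: this step lies at the upper edge of that span. A small median move, -0.5 kcal/mol: the allowance is what to mind; what carries over to a next step computed alike is the barrier at M06-2X/def2-TZVP plus the class's median, with an allowance of 0.5 kcal/mol, as an estimate of the barrier at ωB97M-V/def2-TZVP: it held in eight of ten or more of these steps. Left as they are, this step's two barriers are 0.1 kcal/mol apart; the median puts the sum at 23.6 kcal/mol, a distance of 0.4 kcal/mol: within the allowance; for this one step adding the median widens the miss. The 296 steps counted do not include this step.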